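`[H]/N=[C:6](\C)[NH:9]N[CH:4]=[O:3]`

Which bonds change in this step, and what does each reacting atom end up bearing?

The ring of four reacting atoms at the saddle point, N9, C4, O3 and C6, is where the bonds change in `[H]/N=[C:6](\C)[NH:9]N[CH:4]=[O:3]>>[H]/N=[C:6](\C)[O:3][CH:4]1N[NH:9]1`. This step is classed by the bonds that change in it: a carbon-nitrogen bond forms, a carbon-oxygen bond forms, a carbon-nitrogen bond breaks and a carbon-oxygen double bond becomes a single bond; the other members are steps that start from one molecule, taken from two public data sets and computed anew, that share this pattern. The class takes in which changing bonds share an atom and leaves out all else in a structure; in size the members go up to 9 non-hydrogen atoms.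

The reactant is one open chain with no ring in it. At one end stands C6, which carries a methyl group, a double bond to an imine nitrogen with its hydrogen, and a single bond to N9. N9 bears one hydrogen and a second nitrogen, which also bears one hydrogen and links the chain to C4. C4 is a formyl carbon: it has one hydrogen and a double bond to O3, the oxygen at the other end of the chain. N9-C4 forms, C6-O3 forms, N9-C6 breaks, and C4-O3 drops to a single bond. The product holds a new ring of three atoms, C4, N9 and the nitrogen between them, and O3 now bridges that ring to C6. C4 bears its hydrogen, O3 and the two ring nitrogens; C6 has O3 where N9 stood, and N9 has C4 where C6 stood.

One level throughout, B3LYP-D3(BJ)/def2-SVP, gas phase, geometries and harmonic frequencies included; in this class one molecule passes through the saddle point; each barrier is taken from the minimum at the reactant end of the path. The zero-point energy is the vibrational energy left at absolute zero; the saddle point's share less the starting point's is added to the electronic barrier. -2.0 kcal/mol: that is the correction of this step, whose barrier is 85.0 kcal/mol in electronic energy and 83.0 kcal/mol with zero-point energy. 104 of this class's steps give a median correction of -1.8 kcal/mol; their middle four fifths span -3.2 kcal/mol to -0.8 kcal/mol; the step told here lies inside that range. An estimate for a further step of the class: its electronic barrier with 1.8 kcal/mol taken off, give or take 1.4 kcal/mol; at least four counted steps in five bear that out. What the median correction gives here, 83.2 kcal/mol, misses the computed 83.0 kcal/mol by 0.2 kcal/mol: inside the margin.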